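`CO[C:7](=O)[CH-:4][N+:6](C)(C)[CH2:1]/[CH:2]=[CH:8]/C`

I start with the groups around the reacting atoms. C4 carries the negative charge. It holds one hydrogen and is bonded to N6 and to C7, the carbonyl carbon of the methyl ester. N6 carries the positive charge and two methyl groups. Its fourth bond goes to C1, a methylene end. C1 is bonded to C2, and C2 is double-bonded to C8. C8 holds one hydrogen and a methyl group. The atoms C4, N6, C1, C2 and C8 form one unbroken chain. I write the step out in full: `CO[C:7](=O)[CH-:4][N+:6](C)(C)[CH2:1]/[CH:2]=[CH:8]/C>>CO[C:7](=O)[C@@H:4]([C@H:8](C)[CH:2]=[CH2:1])[N:6](C)C`.

As drawn, from left to right, this step is a [2,3]-sigmatropic rearrangement of an allylic sulfonium or ammonium ylide.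

Now I compare the two sides. On the right, C4 is bonded to C8, so C8-C4 forms. N6 stands neutral on the right, with C4 and two methyl groups on it, so C1-N6 breaks. C2-C1 rises to a double bond. C8-C2 drops to a single bond. C8 ends up with its methyl group, its hydrogen, C4 and a vinyl group made of C2 and C1. C4 keeps the ester group and its hydrogen.

That much I can read from the drawing. The path is still open, and I will follow it from the reactant end. I fix my terms here. Bond orders are Wiberg bond orders in the IAO basis. What follows is electronic energy at B3LYP-D3(BJ)/def2-SVP in the gas phase, with each barrier counted from the minimum at the reactant end of the path, wherever nothing else is named.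

I look at C8-C4 and C1-N6 now. The point at 1% of the stretch of the path in which the bonds change has an electronic energy at B3LYP-D3(BJ)/def2-SVP in the gas phase of 2.7 kcal/mol above the minimum at the reactant end of the path, with 2.93 Å for C8-C4 (bond order 0.04), 1.63 Å for C1-N6 (0.79).

Where does the transition state lie? The transition state is reached at 15% of the stretch of the path in which the bonds change.

How much have the two bonds changed at that saddle point? The two forming and breaking bonds have made 27% of their change in bond order at the transition state, on average: by that measure (under 40% early, over 60% late) it is early; where it lies on the way, in per cent of the stretch, is another measure.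

How high does the saddle point stand? The calculation gives a 4.9 kcal/mol barrier above the minimum at the reactant end of the path, in electronic energy at B3LYP-D3(BJ)/def2-SVP in the gas phase. Right beside it I set a 12.4 kcal/mol barrier above the minimum at the reactant end of the path, in electronic energy at ωB97M-V/def2-TZVP//B3LYP-D3(BJ)/def2-SVP in the gas phase.

Do C8-C4 and C1-N6 change together or one after the other? Along the path C1-N6 changes before C8-C4.

By what point has each bond made half of its change? C1-N6 has made half of its change by 19% of the stretch of the path in which the bonds change, and C8-C4 has made half of its change by 59% of that stretch.

I go on along the stretch and look at C8-C4 and C1-N6 once more. The point at 99% of the stretch of the path in which the bonds change has an electronic energy at B3LYP-D3(BJ)/def2-SVP in the gas phase of 21.1 kcal/mol below the minimum at the reactant end of the path, with 1.63 Å for C8-C4 (bond order 0.88), 2.90 Å for C1-N6 (0.01).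

From the point at 99% of that stretch the energy has 13.5 kcal/mol yet to fall to the minimum at the product end of the path. For the whole step I write down a -34.6 kcal/mol reaction energy between the minima at the two ends of the path, in electronic energy at B3LYP-D3(BJ)/def2-SVP in the gas phase.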